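Before any numbers, see what sits where: `FC(F)(F)[C:6]1=[C:4](c2ccccc2Cl)[CH2:5][N:3]=[N:2][CH2:7]1>>FC(F)(F)[C:6]([C:4](c1ccccc1Cl)=[CH2:5])=[CH2:7].[N:3]#[N:2]`. The chlorophenyl group sits on C4 and the trifluoromethyl group sits on C6. C4 and C6 are the two carbons of the ring double bond. Next to C4 stands the methylene carbon C5, which is bonded to N3; next to C6 stands the methylene carbon C7, which is bonded to N2. The ring as drawn has six atoms.

As drawn, from left to right, this step is a retro-Diels-Alder loss of dinitrogen from a 3,6-dihydropyridazine to a diene.

The bonds that break are C5-N3 and C7-N2. In the drawing, C5-C4 and C6-C7 become double bonds, C4-C6 drops to a single bond, and N2-N3 becomes a triple bond.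

From the structures one would expect a strongly downhill step. The forecaster reasoned that dinitrogen is an excellent fragment to lose and that the diene is conjugated. With that much driving force, the transition state should come early. The forecaster concluded that the barrier should be moderate. The forecaster argued that the chlorophenyl group on C4 should help what develops at C5 as C5-N3 loosens, which is probably mistaken: C4 is the middle carbon of the allyl unit that this cleavage would leave, and a group there gives little help by conjugation. It reasoned that the trifluoromethyl group on C6 should give C7 poor help. The forecaster expected C5-N3 to stretch ahead of C7-N2 for that reason. It reasoned that growth of the nitrogen triple bond should carry the second cleavage along, so the path should have one stage and no intermediate.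

For the path itself, turn to the calculation. The level is B3LYP-D3(BJ)/def2-SVP in the gas phase and the energies are given in electronic energy, unless something else is named; a barrier is counted from the minimum at the reactant end of the path. The bond orders are of Wiberg's kind, in the IAO basis.

Take C5-N3 and C7-N2 on the climb: 25% into the stretch of the path in which the bonds change, the electronic energy at B3LYP-D3(BJ)/def2-SVP in the gas phase stands at 10.2 kcal/mol above the minimum at the reactant end of the path; C5-N3 is 1.79 Å long (bond order 0.64), C7-N2 is 1.81 Å long (0.62).

Where does the transition state lie? The transition state lies at 29% of the stretch of the path in which the bonds change. The blind forecast that the transition state would be early does not hold: judged by how far the bond changes have come, the transition state is central.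

How high is that saddle point? The calculation puts it at a barrier of 10.5 kcal/mol in electronic energy above the minimum at the reactant end of the path at B3LYP-D3(BJ)/def2-SVP in the gas phase. Right beside it stands a barrier of 12.9 kcal/mol in electronic energy above the minimum at the reactant end of the path at ωB97M-V/def2-TZVP//B3LYP-D3(BJ)/def2-SVP in the gas phase. As for the height, the blind forecast of 24.0 kcal/mol for the barrier in electronic energy above the minimum at the reactant end of the path at B3LYP-D3(BJ)/def2-SVP in the gas phase was 13.5 kcal/mol too high.

Do C5-N3 and C7-N2 change together or one after the other? The blind forecast that C5-N3 would change before C7-N2 along the path does not hold: along the path C7-N2 and C5-N3 change together. C7-N2 and C5-N3 are about equally far along at the transition state. Counted bond by bond, C5-N3 reaches half of its change at 36% of the stretch of the path in which the bonds change, and C7-N2 reaches half of its change at 35% of that stretch.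

For the shape of the path, the blind forecast that the path would run in one stage holds: the path runs in one stage.

Once more the eye goes to C5-N3 and C7-N2: 100% into the stretch of the path in which the bonds change, the electronic energy at B3LYP-D3(BJ)/def2-SVP in the gas phase stands at 19.4 kcal/mol below the minimum at the reactant end of the path; C5-N3 is 2.53 Å long (bond order 0.05), C7-N2 is 2.52 Å long (0.05).

The point at 100% of that stretch is not the path's end: its energy stands 11.5 kcal/mol above the minimum at the product end of the path. The whole step has a reaction energy of -30.9 kcal/mol in electronic energy between the minima at the two ends of the path at B3LYP-D3(BJ)/def2-SVP in the gas phase. On the same geometries the more reliable ωB97M-V/def2-TZVP gives this step a reaction energy of -36.3 kcal/mol.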